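Which bonds have to be made here, which have to be broken, and between which labelled atoms? Read them off the drawing: `C[c:11]1[n:6][cH:3][cH:2][n:8][n:7]1.CN(C)[CH:5]=[CH2:10]>>CN(C)[C@H:5]1[C@:11]2(C)[N:6]=[CH:3][C@@H:2]([N:8]=[N:7]2)[CH2:10]1`. As drawn, from left to right, this step is a Diels-Alder reaction of an azine with an alkene. On the left you have two molecules. One is a triazine, a six-membered ring of three nitrogens, N6, N7 and N8, and three carbons, C11, C3 and C2. The other is an alkene with its double bond between C5 and C10. What is new on the right? Two bonds form, C11-C5 and C2-C10. What is gone? As drawn, no pair of bonded atoms comes apart. C5-C10 drops to a single bond, and C11-N7, N8-C2, C11-N6 and C3-C2 each drop to a single bond as well. N7-N8 rises to a double bond, and N6-C3 rises to a double bond. What do you get? One bicyclic product, with C11 and C2 as bridgeheads, linked by three two-atom bridges: N6 and C3, N7 and N8, C5 and C10. And what sits at the reacting atoms? C11 bears a methyl group, C5 bears a dimethylamino group and one hydrogen, C2 bears one hydrogen, and C10 is a methylene end. Each reaction energy is taken between the separate, relaxed molecules of the two sides; one set of geometries, optimised at B3LYP-D3(BJ)/def2-SVP, serves both levels; electronic energies in the gas phase are used throughout. The reaction energy of this step is -8.1 kcal/mol at M06-2X/def2-TZVP, -11.3 kcal/mol at ωB97M-V/def2-TZVP; the shift is -3.2 kcal/mol. Within the class, over 586 counted steps, the shift has a median of -3.1 kcal/mol, eight of ten from -3.7 kcal/mol to -2.6 kcal/mol; this step, one of those counted, lies inside that span. On a further step of the class, take 3.1 kcal/mol off its reaction energy at M06-2X/def2-TZVP to estimate the one at ωB97M-V/def2-TZVP, usually to within 0.6 kcal/mol, as far as that span reaches from the median; that margin is on the change of level alone. For this step the rule yields -8.1 kcal/mol less 3.1 kcal/mol, that is -11.2 kcal/mol, against -11.3 kcal/mol at ωB97M-V/def2-TZVP, 0.1 kcal/mol away, inside the margin.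

How often such an estimate holds was counted on some computed cases of the class; for further cases it may hold less often.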